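What can be said before any energy is on the table? Only what the structures show, so they come first: `C[N:9]([C:1](CC#N)=[O:2])[SiH:4](C)C>>C/[N:9]=[C:1](\CC#N)[O:2][SiH:4](C)C`. On the left, N9 carries a methyl group and a dimethylsilyl group, and it is bonded to the carbonyl carbon C1. Besides O2, C1 carries a methylene group, and that methylene group bears the cyano group. Si4 carries one hydrogen and two methyl groups. On the right, Si4 is bonded to O2, which now stands between C1 and Si4. N9 keeps its methyl group and C1 keeps its methylene group.

Which bonds have to change? Si4-O2 forms and Si4-N9 breaks. N9-C1 rises to a double bond, and C1-O2 drops to a single bond. The step drawn here, read from left to right, is a 1,3-shift of a silyl group from nitrogen to oxygen.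

What has to be known before a barrier for this step means anything? First, where the structures come from: the saddle point and the minima on both sides were optimised at B3LYP-D3(BJ)/def2-SVP in gas phase, and every other level named below is a single point on those geometries. That leaves three open questions. How high is the saddle point above the reactant? How far does that number differ from level to level? Where do the two sides of the step lie at each level?

One convention has to be fixed now: unless something else is named, an energy here is an electronic energy at B3LYP-D3(BJ)/def2-SVP in the gas phase, and a barrier is counted from the reactant at its lowest located minimum.

What does a change of level do to the barrier? Going from B3LYP-D3(BJ)/def2-SVP to B3LYP/6-31G(d)//B3LYP-D3(BJ)/def2-SVP, in electronic energy in the gas phase, lowers the barrier, counted from the reactant at its lowest located minimum, by 1.6 kcal/mol.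

And the barriers themselves? For this saddle point, the barrier in electronic energy above the reactant at its lowest located minimum in the gas phase, always with the saddle point and the minima on both sides as optimised at B3LYP-D3(BJ)/def2-SVP, comes to 19.1 kcal/mol at B3LYP-D3(BJ)/def2-SVP, 17.5 kcal/mol at B3LYP/6-31G(d) and 18.1 kcal/mol at B3LYP-D3(BJ)/6-31G(d).

That leaves the two sides of the step. Between them the calculation gives a 5.9 kcal/mol reaction energy in electronic energy between the separate, relaxed molecules of the two sides at B3LYP-D3(BJ)/def2-SVP in the gas phase. Next comes a 3.3 kcal/mol reaction energy in electronic energy between the separate, relaxed molecules of the two sides at B3LYP/6-31G(d)//B3LYP-D3(BJ)/def2-SVP in the gas phase. The remaining level brings a 4.7 kcal/mol reaction energy in electronic energy between the separate, relaxed molecules of the two sides at B3LYP-D3(BJ)/6-31G(d)//B3LYP-D3(BJ)/def2-SVP in the gas phase.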